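`CC[C@@]1(C)C[C@H:7]2[CH:1]=[N:3][C@@H:5]1[N:2]=[N:8]2`

An ethyl group and a methyl group sit on one ring carbon, and this quaternary carbon is bonded directly to C5. A methylene group stands next to C7 and links C7 to the quaternary carbon. C5, C7 and C1 each bear one hydrogen, and N2, N3 and N8 bear no substituent. The reactant, `CC[C@@]1(C)C[C@H:7]2[CH:1]=[N:3][C@@H:5]1[N:2]=[N:8]2`, is a bridged bicycle with C5 and C7 as its bridgeheads. Three bridges of two atoms each link these two carbons: one runs from C7 through the methylene carbon and the quaternary carbon to C5, one from C7 through C1 and N3 to C5, and one from C7 through N8 and N2 to C5. Any two of the bridges, with the bridgeheads, make up a six-membered ring.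

In this step the bridge of N8 and N2 leaves the bicycle. C7-N8 breaks and N2-C5 breaks in the same step, and no new connection between atoms is made. N8-N2 rises to a triple bond, and the two nitrogen atoms depart as dinitrogen, `N#N`. In the ring that stays behind, C7-C1 rises to a double bond, C5-N3 rises to a double bond, and N3-C1 drops to a single bond.

The organic product is `CC[C@]1(C)[CH:5]=[N:3][CH:1]=[CH:7]C1`, a six-membered ring with one ring nitrogen. Its atoms run N3, C5, the quaternary carbon, the methylene carbon, C7, C1, and back to N3. The ethyl and methyl groups stay on the quaternary carbon, which still stands next to C5. The methylene group still stands next to C7. These two carbons are the saturated positions of the product ring, and each of C1, C5 and C7 keeps its hydrogen.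

40 reactions that we have computed ourselves make up a card of this reaction's class: each, as drawn, a retro-Diels-Alder loss of dinitrogen from the bicyclic adduct of an azine and an alkene, each with a path that joins its two ends; all of them start from the adduct of a 1,2,4-triazine and a 1,1-disubstituted alkene. Energies are electronic energies at ωB97M-V/def2-TZVP//B3LYP-D3(BJ)/def2-SVP in the gas phase; a barrier counts from the minimum at the reactant end of the path. From 9.3 kcal/mol to 11.2 kcal/mol run the middle eight tenths of the card's barriers; the median of all is 10.2 kcal/mol. With each member left out in turn, the median of the others misses its barrier by 0.7 kcal/mol on the mean and comes within two kcal/mol for 100% of them. Left out in its turn, this reaction is given 10.3 kcal/mol. Calculated, the barrier is 9.9 kcal/mol. This barrier lies inside the span in which eight of ten of the card's barriers lie. The estimate came out 0.4 kcal/mol too high, a miss about as large as the card's mean error of 0.7 kcal/mol. At the saddle point, for C7-N8 eight of ten of the card's reactions have 1.80 Å to 1.87 Å, the card estimates 1.82 Å, and the calculation gives 1.85 Å; for N2-C5 eight of ten of the card's reactions have 1.77 Å to 1.84 Å, the card estimates 1.82 Å, and the calculation gives 1.78 Å. By how far its bonds have changed, this is an early transition state.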